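`c1cc2sc(cc2cc1-c1cc2c(cc1)cccc2)CNC[CH2:1].C(#N)[CH:7]=[CH2:4]`

Start with C1-C4 and C4-C7, and with the drawing that defines them: `c1cc2sc(cc2cc1-c1cc2c(cc1)cccc2)CNC[CH2:1].C(#N)[CH:7]=[CH2:4]>>[CH2:1]([CH2:4][CH:7]C#N)CNCc1cc2c(s1)ccc(c2)-c1cc2c(cc1)cccc2`. Read from left to right, C1-C4 forms. C4-C7 becomes single. As drawn, no bond breaks.

What happens here is an addition of a carbon radical to an alkene bearing an acceptor group.

What sits on these atoms? C1 is a methylene end that bears the unpaired electron of the substrate, and its neighbour is a second methylene carbon bonded to the amine nitrogen. The fused rings lie beyond that nitrogen, across one further methylene carbon. C4 is the methylene end of the acrylonitrile, and C7 carries the cyano group. In the product, C7 bears the unpaired electron, next to that cyano group.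

Two things need to be known before an energy is worth asking for. How close are C1 and C4 at the saddle point? And how far has C4-C7 stretched there, set against both sides of the step? For the new bond, the optimised structures have C1-C4 of length 2.35 Å at the transition state, beside C1-C4 at 1.54 Å at the product end of the path. For the other bond, the calculation shows C4-C7 measuring 1.33 Å at the reactant end of the path, C4-C7 at 1.35 Å at the saddle and C4-C7 at 1.49 Å at the product end.

Only now can a height be put to these structures. How high does the barrier lie, and where does the step finish? Here counting starts at the partners' complex, with gas-phase electronic energy.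

A neural network potential named OrbMol v2 produced energies and geometries.

The addition of C1 to C4 faces an 8.7 kcal/mol barrier. For the step as a whole there is a reaction energy of -28.6 kcal/mol, between the minima at either end. One conformer and arrangement of the partners was followed, and a lower one is not ruled out. The potential mimics ωB97M-V in def2-TZVPD.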